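Which bonds have to be made and broken in this step: `CCC(=O)c1ccc(/[N:1]=[CH:3]/[C:7](C)=[N+:5]=[N-:2])cc1>>CCC(=O)c1ccc(-[n:1]2[cH:3][c:7](C)[n:5][n:2]2)cc1`?

The one bond to make is N1-N2, and it joins the two ends of a chain of atoms. The step drawn here, read from left to right, is a ring closure of an alpha-diazoimine to a 1,2,3-triazole.

The molecule on the left carries an open chain of five atoms on a benzene ring, running from N1 through C3, C7 and N5 to N2. N1 is the imine nitrogen: it is bonded to the benzene ring and doubly bonded to C3. C3 is singly bonded to C7, the diazo carbon. C7 is doubly bonded to N5, and N5 is doubly bonded to the terminal nitrogen, N2. As drawn, N5 carries a positive formal charge and N2 a negative one. Opposite the chain on the benzene ring stands an ethyl ketone group.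

The molecule on the right holds a five-membered ring of three nitrogens and two carbons, and it is drawn with no formal charges. N1 is now bonded to three atoms: C3, N2 and a carbon of the benzene ring. The step breaks no bond outright. In a Kekulé drawing of the product, N1-C3 and C7-N5 drop to single bonds and C3-C7 rises to a double bond. At the reacting atoms, on both sides, N1 bears the benzene ring, C3 a hydrogen and C7 a methyl group, while N5 and N2 bear chain or ring bonds alone.

Both levels are run on one set of geometries, from B3LYP-D3(BJ)/def2-SVP; a reaction energy is the difference between the minima at the two ends of the path; all energies are electronic energies in the gas phase. The reaction energy of this step is -22.7 kcal/mol at M06-2X/def2-TZVP, -25.2 kcal/mol at ωB97M-V/def2-TZVP; that is a shift of -2.5 kcal/mol. In this class, with 38 steps counted, the median shift is -2.5 kcal/mol, with eight of ten between -2.6 kcal/mol and -2.3 kcal/mol; this step, one of those counted, lies inside that span. With a further step of this class in hand, the estimate of the reaction energy at ωB97M-V/def2-TZVP is the value at M06-2X/def2-TZVP less 2.5 kcal/mol, with a margin of 0.2 kcal/mol, that span's farthest reach from its median; what the margin covers is the shift's spread among the counted steps, not the error of either level. On this step -22.7 kcal/mol less 2.5 kcal/mol gives -25.2 kcal/mol, which is the value computed at ωB97M-V/def2-TZVP to the tenth.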